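Which groups sit on or next to the reacting atoms? Start from the reaction as drawn: `CC(=O)O[C:7]([CH:1]=[CH2:4])=[CH2:9].O=C1OC[CH:8]=[CH:3]1>>CC(=O)O[C:7]1=[CH:1][CH2:4][C@H:3]2C(=O)OC[C@H:8]2[CH2:9]1`.

As drawn, from left to right, this step is a Diels-Alder reaction.

What does the left side hold? The diene `[CH2:4]=[CH:1][C:7](=[CH2:9])OC(C)=O` is a butadiene with double bonds C7-C9 and C4-C1, linked through C1-C7. An acetate group sits on C7, joined by its ester oxygen; C1 bears one hydrogen, and C4 and C9 are methylene ends. Its partner `O=C1[CH:3]=[CH:8]CO1` is a five-membered cyclic ester with one ring double bond, C3-C8. C3 is bonded to the ring's carbonyl carbon, C8 to the methylene carbon next to the ring oxygen, and each bears one hydrogen.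

What does the right side hold? The product `CC(=O)O[C:7]1=[CH:1][CH2:4][C@H:3]2C(=O)OC[C@H:8]2[CH2:9]1` is a fused bicycle: the cyclic ester shares C3-C8 with a new six-membered ring of C7, C1, C4, C3, C8 and C9. Its one double bond is C1-C7, and the acetate group stands on C7. C3 and C8 are drawn with defined configuration.

Which bonds change? C4-C3 forms and C9-C8 forms, two new bonds between the partners. The double bonds C7-C9, C4-C1 and C3-C8 each drop to a single bond, and C1-C7 rises to a double bond.

By reaction energy is meant the difference between the separate, relaxed molecules of the two sides; only the level of the energy changes: the geometries are those of B3LYP-D3(BJ)/def2-SVP; all energies are electronic energies in the gas phase.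

This step's reaction energy is -43.9 kcal/mol at M06-2X/def2-TZVP and -46.5 kcal/mol at ωB97M-V/def2-TZVP; that is a shift of -2.6 kcal/mol.

For this class (4,069 counted steps), the median shift is -2.7 kcal/mol and eight of ten fall between -4.1 kcal/mol and -1.8 kcal/mol; this step, one of those counted, lies inside that span.

With a further step of this class in hand, take 2.7 kcal/mol off the value at M06-2X/def2-TZVP, and the result estimates its reaction energy at ωB97M-V/def2-TZVP, usually to within 1.4 kcal/mol, that span's farthest reach from its median; the margin is on the shift between the two levels alone, not on how accurate either level is.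

On this step: -43.9 kcal/mol less 2.7 kcal/mol gives -46.6 kcal/mol, where ωB97M-V/def2-TZVP gives -46.5 kcal/mol, a gap of 0.1 kcal/mol, inside the margin.

How often such an estimate holds was counted on some computed cases of the class; for further cases it may hold less often.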